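`C[C:1](=O)[CH:7](C)/[CH:5]=[CH:4]\N`

Four atoms make up the ring in which the bonds change at the saddle point: C1, C4, C5 and C7. C1 is the carbonyl carbon of the acetyl group, and C7, C5 and C4 are three carbons in a row.

What does the reactant look like? In `C[C:1](=O)[CH:7](C)/[CH:5]=[CH:4]\N` the carbonyl carbon C1 is bonded to C7, which also bears a methyl group. C7 is joined to C5 by a single bond, and C5 is joined to C4 by a double bond. C4 carries the amino group.

Which bonds must change to reach `C[C:1](=O)[CH:4](N)/[CH:5]=[CH:7]/C`? C7-C1 breaks and C1-C4 forms, so the acetyl group now stands on the carbon that bears the amino group. C7-C5 rises to a double bond, and C5-C4 drops to a single bond. The whole step is `C[C:1](=O)[CH:7](C)/[CH:5]=[CH:4]\N>>C[C:1](=O)[CH:4](N)/[CH:5]=[CH:7]/C`.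

At which level were the structures found? The saddle point and the minima on both sides of it were optimised at B3LYP-D3(BJ)/def2-SVP, and every other level named below is a single point on those structures. For the energies, the level is B3LYP-D3(BJ)/def2-SVP in the gas phase and the energies are given in electronic energy, unless something else is named; a barrier is counted from the minimum at the reactant end of the path.

How high is the climb from the reactant minimum to this four-membered saddle point, and what does each level make of it? In the calculation, keeping the structures of the saddle point and of the minima on both sides as B3LYP-D3(BJ)/def2-SVP gave them, the barrier in electronic energy above the minimum at the reactant end of the path in the gas phase is 59.9 kcal/mol at B3LYP-D3(BJ)/def2-SVP, 60.6 kcal/mol at B3LYP/def2-SVP and 66.9 kcal/mol at ωB97M-V/def2-TZVP.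

What separates the two ends of the path? At the geometry's own level the result is a reaction energy of 6.3 kcal/mol in electronic energy between the minima at the two ends of the path at B3LYP-D3(BJ)/def2-SVP in the gas phase. For the next level the answer is a reaction energy of 5.6 kcal/mol in electronic energy between the minima at the two ends of the path at B3LYP/def2-SVP//B3LYP-D3(BJ)/def2-SVP in the gas phase. The third level yields a reaction energy of 5.0 kcal/mol in electronic energy between the minima at the two ends of the path at ωB97M-V/def2-TZVP//B3LYP-D3(BJ)/def2-SVP in the gas phase.

How do the barriers stand against the geometry's own level? For the first of the other two levels, set against B3LYP-D3(BJ)/def2-SVP, B3LYP/def2-SVP//B3LYP-D3(BJ)/def2-SVP moves the barrier, counted from the minimum at the reactant end of the path, by 0.7 kcal/mol, which counts as about the same, both in electronic energy in the gas phase. For the second, set against B3LYP-D3(BJ)/def2-SVP, ωB97M-V/def2-TZVP//B3LYP-D3(BJ)/def2-SVP raises the barrier, counted from the minimum at the reactant end of the path, by 7.0 kcal/mol, both in electronic energy in the gas phase.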